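`CC(C)/[CH:8]=[S+:4]/[O-:6].C[C:9](c1ccoc1)=[CH2:2]>>CC(C)[C@@H:8]1[S:4][O:6][CH2:2][C@@:9]1(C)c1ccoc1`

`CC(C)/[CH:8]=[S+:4]/[O-:6].C[C:9](C1CC1)=[CH2:2]>>CC(C)[C@@H:8]1[S:4][O:6][CH2:2][C@@:9]1(C)C1CC1`

Read from left to right, both reactions drawn here are of one class: each is a 1,3-dipolar cycloaddition of a sulfine (a thiocarbonyl oxide) to an alkene.

One swap separates the two drawings: the group on C9 is a 3-furyl ring in the 3-furyl member and a cyclopropyl ring in the cyclopropyl member. Note for later: the furan ring has five atoms, one of them oxygen, and joins C9 through a ring carbon two bonds away from that oxygen; the cyclopropyl group is a three-carbon ring. Both members share the same sulfine: C8 carries an isopropyl group and a hydrogen and is double-bonded to S4, which has the formal plus charge, while O6 on sulfur has the formal minus charge. The alkene in each member has a methylene end, C2, double-bonded to C9, and C9 also carries a methyl group beside the changed group. Two bonds form in both members, C8-C9 and O6-C2, and no bond breaks as drawn. C8-S4 drops to a single bond, and C9-C2 drops to a single bond. The changed group sits directly on a reacting atom, one that gains a bond. Each product is a neutral saturated ring of five atoms, running C8, S4, O6, C2, C9, with the isopropyl group on C8 and the methyl group and the changed group both on C9.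

A barrier means, for both members, the height above the separated molecules; the barriers are told in electronic energy, in the gas phase; gaps of 1.0 kcal/mol or less are left uncalled; no structure is optimised anew for either level: the geometries are those of B3LYP-D3(BJ)/def2-SVP. Each member's transition state is the endo one; the exo paths are not compared here. Endo and exo go by the alkene's methyl group here, and not by the group that is varied.

The barriers at B3LYP/def2-SVP are 22.3 kcal/mol for the 3-furyl member and 23.6 kcal/mol for the cyclopropyl member: the 3-furyl member has the lower one, by 1.3 kcal/mol.

At B3LYP-D3(BJ)/def2-SVP the barrier is 9.8 kcal/mol for the 3-furyl member and 11.8 kcal/mol for the cyclopropyl member; the gap is 2.0 kcal/mol, and the lower barrier is the 3-furyl member's.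

Between B3LYP/def2-SVP and B3LYP-D3(BJ)/def2-SVP the two barriers move by -12.5 kcal/mol (the 3-furyl member) and -11.8 kcal/mol (the cyclopropyl member); taken as the cyclopropyl member's barrier less the 3-furyl member's, the gap is +1.3 kcal/mol at B3LYP/def2-SVP and +2.0 kcal/mol at B3LYP-D3(BJ)/def2-SVP, a move of 0.7 kcal/mol.

Across 436 counted pairs of 356 reactions in this class, a gap moves by 0.6 kcal/mol in the median where a barrier moves by 10.2 kcal/mol (sizes alone), and by 1.1 kcal/mol or less in eight pairs of ten; the order that is called at B3LYP/def2-SVP, in 280 pairs, stands at B3LYP-D3(BJ)/def2-SVP in 250, is turned round in none and is too close to call in 30; this pair is among those counted.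

When a further pair of the class is taken up, carry the gap over from B3LYP/def2-SVP to B3LYP-D3(BJ)/def2-SVP unchanged and allow 1.1 kcal/mol, which covers eight cases of ten; against a gap's 0.6 kcal/mol, a barrier's own median move is 10.2 kcal/mol: twice as much or more; what is counted is how the change of level carries through a pair, not the error of either level.

With 0.7 kcal/mol, the move of this pair's gap lies within the 1.1 kcal/mol that eight of ten keep; the pair's order holds: the 3-furyl member has the lower barrier at B3LYP/def2-SVP and at B3LYP-D3(BJ)/def2-SVP.

How often such an estimate holds was counted on some computed cases of the class; for further cases it may hold less often.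

Oxidised sulfur needs a larger basis than def2-SVP. On the same geometries the more reliable ωB97M-V/def2-TZVP gives barriers of 21.7 kcal/mol for the 3-furyl member and 23.5 kcal/mol for the cyclopropyl member.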